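`N[CH:5]([CH:3]=O)[CH2:8]O`

Four atoms make up the ring in which everything happens here: C3, C5, C8 and H8. The starting material is `NC(C=O)CO`, written with labels as `N[CH:5]([CH:3]=O)[CH2:8]O`. C5 carries the amino group and the aldehyde carbon C3. Its other carbon neighbour is C8, which bears the hydroxyl group and the hydrogen H8. The products are `N/C=C\O` and `C=O`, so the molecule splits into two fragments.

Reading the drawn structures side by side gives the list of changes. H8 leaves C8, so C8-H8 breaks. The same hydrogen ends up on the aldehyde carbon, so C3-H8 forms. The aldehyde carbon departs from the backbone, so C5-C3 breaks. What remains of the backbone is an alkene with the amino group on one end and the hydroxyl group on the other, so C5-C8 rises to a double bond. The whole reaction reads `N[CH:5]([CH:3]=O)[CH2:8]O>>N/[CH:5]=[CH:8]\O.O=[CH2:3]`.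

That leaves three practical questions. How high is the barrier for passing a hydrogen across a ring of four atoms? Where along the path does the transition state lie? And does the carbon-carbon cleavage go along with the hydrogen shift, or does one come ahead of the other?

Two conventions are needed for the walk along the path. For the bonds, by bond order is meant the Wiberg bond order in the IAO basis, by charge the IAO charge. For the energies, energies are given in electronic energy at B3LYP-D3(BJ)/def2-SVP in the gas phase, unless something else is named, and a barrier is counted from the minimum at the reactant end of the path.

The place to begin is the reactant end, with an eye on the gap between H8 and the aldehyde carbon and on the two bonds that have to go. The calculation finds that at 4% of the stretch of the path in which the bonds change the electronic energy at B3LYP-D3(BJ)/def2-SVP in the gas phase is 25.7 kcal/mol above the minimum at the reactant end of the path, with C3-H8 at 1.79 Å (bond order 0.06), C8-H8 at 1.12 Å (0.87), C5-C3 at 1.58 Å (0.90).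

The next thing to look for is the top of the profile and the position of H8 between its two carbons there. In the computed path, the transition state comes at 41% of the stretch of the path in which the bonds change, and judged by how far the bond changes have come, the transition state is central. The saddle point itself is the point where at 41% of the stretch of the path in which the bonds change the electronic energy at B3LYP-D3(BJ)/def2-SVP in the gas phase is 68.1 kcal/mol above the minimum at the reactant end of the path, with C3-H8 at 1.27 Å (bond order 0.61), C8-H8 at 1.72 Å (0.21), C5-C3 at 1.70 Å (0.68). The climb comes out as a barrier of 68.1 kcal/mol in electronic energy above the minimum at the reactant end of the path at B3LYP-D3(BJ)/def2-SVP in the gas phase. A single-point energy on the same geometries yields a barrier of 72.2 kcal/mol in electronic energy above the minimum at the reactant end of the path at ωB97M-V/def2-TZVP//B3LYP-D3(BJ)/def2-SVP in the gas phase.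

Now the question of sequence, which concerns the hydrogen shift on one side and the carbon-carbon cleavage on the other. As for the new bond to hydrogen, along the path C3-H8 changes before C5-C3. For the old bond to hydrogen the finding is that along the path C8-H8 changes before C5-C3. As to the overall shape, the path has a single stage.

What remains is the product end, where the thing to check is how the formaldehyde fragment stands relative to C5 and where H8 has come to rest. Here the computed structure shows that at 100% of the stretch of the path in which the bonds change the electronic energy at B3LYP-D3(BJ)/def2-SVP in the gas phase is 32.4 kcal/mol above the minimum at the reactant end of the path, with C3-H8 at 1.13 Å (bond order 0.90), C8-H8 at 2.39 Å (0.00), C5-C3 at 2.23 Å (0.14).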